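The forecaster could see the drawn structures and the bonds that change, but it could see no computed energy and no computed distance. The step as drawn is `[NH2+:3]([C@H](C)[C@H](NC(c1ccc(cc1)C#Cc1ccccc1)=O)C(NO)=O)[C@@:8](Oc1ccccc1)(OC(C)(C)C)[O-:9].[nH:7]1[c:5](=[O:1])cccc1>>[C@@:8]([NH:3][C@H](C)[C@H](NC(c1ccc(C#Cc2ccccc2)cc1)=O)C(=O)NO)(OC(C)(C)C)([OH:9])Oc1ccccc1.c1[c:5]([n:7]ccc1)[OH:1]`. In kind, the step is a proton relay by way of 2-pyridone that turns a zwitterionic tetrahedral adduct into the neutral form. In the substrate, C8 carries N3 with its positive charge, O9 with its negative charge, a phenoxy group and a tert-butoxy group. In the pyridone, N7 bears H7 and C5 bears O1. Two bonds form, O9-H7 and H3-O1, and two break, N3-H3 and N7-H7. What has to be known about this step? Three things: the height of the barrier, and the lengths of O9-H7 and N7-H7 at the saddle.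

The forecaster reasoned that charge separation in the gas phase would be costly. It reasoned that O9 should be an extremely strong base and the ammonium a fairly strong acid. Neutralising the two charges should be strongly downhill even after the pyridone pays for its change of tautomer. The forecaster reasoned that the barrier should shrink with so favourable a step. The forecaster argued that the oxygen groups on C8 should temper the basicity of O9 and keep a barrier in place. The forecaster pictured the highest point at the transfer of H7 between N7 and O9. It reasoned that so favourable a step should have an early saddle point. It argued that the short distance between N7 and O9 should put H7 near the middle. It expected O9-H7 to be the longer of the two bonds to H7 there.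

Now for the test, and first for the height. The origin of the coordinates and energies is OrbMol v2, which is a neural network potential. Counting starts at the reactant-side minimum, in gas-phase electronic energy; at the reactant end the molecules lie together as one complex. The relay through the pyridone has a 7.1 kcal/mol barrier. The blind guess of 3.0 kcal/mol for the barrier lies 4.1 kcal/mol under the calculated value. What separates the two sides of the step? The calculation sets a reaction energy of 0.2 kcal/mol from one end of the path to the other, where the products lie together as one complex. At this level, and from complex to complex, the step is less favourable than the strongly downhill one that the forecaster expected. A single conformer and arrangement of the partners was followed, and a lower one may exist.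

What does the saddle point look like? The bond orders are Wiberg's, from GFN2-xTB. For the two bonds that break, the calculation returns N3-H3 with a bond order of 0.49 at the transition state and N7-H7 with a bond order of 0.41. For the two that form, it has O9-H7 with a bond order of 0.46 and H3-O1 with a bond order of 0.38. Beside these stand C8-O9 with a bond order of 1.15 and O1-C5 with a bond order of 1.32.

Bond orders are one measure; what about the distances? Take H3 first. In the reactant it is bound to N3, with N3-H3 at 1.05 Å at the path's start. The saddle point has N3-H3 of length 1.24 Å at the saddle point and an H3-O1 distance of 1.26 Å at the transition state. In the product the former H3 is bound to O1, with H3-O1 measuring 1.00 Å at the path's product end.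

That leaves H7, the atom the two open length questions concern. In the product it is bound to O9, with an O9-H7 length of 1.00 Å at the path's product end. The computed saddle point has O9-H7 at 1.19 Å at the saddle point. The guess of 1.29 Å for O9-H7 is 0.10 Å longer than the calculated value. On the other side of H7, the reactant has N7-H7 at 1.04 Å at the reactant end. The saddle point shows N7-H7 of length 1.29 Å in the transition state. The guess of 1.22 Å for N7-H7 is 0.07 Å shorter than the calculated value. The potential was built to copy ωB97M-V with def2-TZVPD. To match DFT on like steps, the energy of the saddle point was lowered by three tenths of a kcal/mol. Electronic energies contain no zero-point energy, and a hydrogen moves in this step.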